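Start with what sits on the reacting atoms in `CC(=O)C(C)(C)[C:1]#[CH:6].C[S:4][OH:7]>>CC(=O)C(C)(C)/[CH:1]=[CH:6]/[S@@:4](C)=[O:7]`. C1, the inner carbon of the triple bond, carries a quaternary carbon, and that carbon holds two methyl groups and an acetyl group. C6, the outer carbon, carries only its own hydrogen. In the other molecule, S4 carries a methyl group and O7, and O7 carries H7.

As drawn, from left to right, this step is a syn addition of a sulfenic acid to an alkyne over five centres, giving the vinyl sulfoxide.

Partner A is `[CH:6]#[C:1]C(C)(C)C(C)=O`, which bears C1 and C6, and partner B is `C[S:4][OH:7]`, which bears S4, O7 and H7. Reading the drawing, two bonds form, C1-H7 and C6-S4, and one breaks, O7-H7. The triple bond between C1 and C6 ends up as a double bond in the vinyl sulfoxide, and so does the single bond between S4 and O7. That leaves practical questions. Does the hydrogen move across in the same motion as the sulfur attaches? Which partner gives electrons? What does it cost to bring the two into shape, and how high is the climb?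

By bond order is meant the Wiberg bond order in the IAO basis, by charge the IAO charge, at B3LYP-D3(BJ)/def2-SVP. The optimised saddle point has lengths of 1.48 Å for C1-H7 and 2.32 Å for C6-S4 and 1.15 Å for O7-H7 at the transition state. For comparison, the breaking bond starts from O7-H7 at 0.98 Å at the reactant end of the path, and the new bonds finish as C1-H7 at 1.10 Å at the product end of the path and C6-S4 at 1.81 Å.

How far has each bond come at that point? C1-H7 stands at 35% of its change in bond order at the transition state, C6-S4 stands at 48% of its change in bond order, and O7-H7 stands at 36% of its change in bond order. On average the three forming and breaking bonds stand at 40% of their change in bond order, and this is an early transition state. The path runs in one stage. What about the hydrogen in transit? Along the path O7-H7 and C1-H7 change together.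

Now the electrons. Partner B has given up 0.20 e of charge at the transition state, and partner A has taken up 0.20 e of charge at the transition state. The sulfur atom of partner B shows S4 with a charge of 0.32 e at the reactant end of the path and S4 with a charge of 0.65 e at the transition state. Which pairing of frontier orbitals sits closer? The gap from the HOMO of partner A to the LUMO of partner B at B3LYP-D3(BJ)/def2-SVP, 6.7 eV, is larger than the gap from the HOMO of partner B to the LUMO of partner A at B3LYP-D3(BJ)/def2-SVP, 5.4 eV.

Next come the costs. What follows is free energy (low modes after Grimme, 1 atm) at ωB97M-V/def2-TZVP on geometries from B3LYP-D3(BJ)/def2-SVP in the gas phase, with each barrier counted from the complex of the two partners, wherever nothing else is named. What does bending each partner into shape take? The electronic distortion energy of partner B at B3LYP-D3(BJ)/def2-SVP in the gas phase, 17.2 kcal/mol, is smaller than that of partner A, 19.1 kcal/mol. Set against this stands an electronic interaction energy of -27.4 kcal/mol between the two distorted partners at the transition state at B3LYP-D3(BJ)/def2-SVP in the gas phase.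

How high is the climb, then? The step faces a barrier that comes to 19.5 kcal/mol above the complex of the two partners, in free energy (low modes after Grimme, 1 atm) at ωB97M-V/def2-TZVP//B3LYP-D3(BJ)/def2-SVP in the gas phase. And where does it end? The path closes with a reaction energy of -21.1 kcal/mol between the minima at the two ends of the path, in free energy (low modes after Grimme, 1 atm) at ωB97M-V/def2-TZVP//B3LYP-D3(BJ)/def2-SVP in the gas phase.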